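`C/[CH:3]=[C:1](\CC#N)[O:4][B:6](C)C.C[CH:2]=[O:9]`

Groups at the reacting atoms, for later me: C3 carries a methyl group and a hydrogen, C1 carries a cyanomethyl group, B6 carries two methyl groups, and C2 carries a methyl group and a hydrogen. The whole step as drawn: `C/[CH:3]=[C:1](\CC#N)[O:4][B:6](C)C.C[CH:2]=[O:9]>>C[C@@H:3]([C:1](CC#N)=[O:4])[C@@H:2](C)[O:9][B:6](C)C`. The step drawn here, read from left to right, is an aldol addition of a boron enolate to an aldehyde over a ring of six in which boron passes from the enolate's oxygen to the aldehyde's. The left side holds two molecules: the enolate, in which C3 and C1 share a double bond and O4 joins C1 to B6, and the aldehyde, in which C2 is double-bonded to O9. The right side holds one molecule, a ketone at C1 whose chain runs on through C3 to C2, where O9 bears B6. C3 and C2 are drawn there as stereocentres, each with a defined configuration. At C2 the four groups are the methyl group, a hydrogen, C3 and O9; at C3 they are the methyl group, a hydrogen, C1 and C2. Two bonds are new: C3-C2 and B6-O9. O4-B6 is gone. C1-O4 rises to a double bond, while C3-C1 drops to a single bond and O9-C2 drops to a single bond. The comparison is of electronic energies in the gas phase; one set of geometries, optimised at B3LYP-D3(BJ)/def2-SVP, serves both levels; by reaction energy is meant the difference between the separate, relaxed molecules of the two sides. This step's reaction energy reads -29.3 kcal/mol at B3LYP-D3(BJ)/def2-SVP and -24.8 kcal/mol at B3LYP-D3(BJ)/def2-TZVP: a shift of +4.5 kcal/mol. Among the 54 steps counted for this class, the median shift is +4.9 kcal/mol, with eight of ten between +3.9 kcal/mol and +5.6 kcal/mol; this step, one of those counted, lies inside that span. As to a further step of the class, its reaction energy at B3LYP-D3(BJ)/def2-SVP plus 4.9 kcal/mol stands for the one at B3LYP-D3(BJ)/def2-TZVP, give or take 1.0 kcal/mol, that span's farthest reach from its median; such a margin covers the move from one level to the other and says nothing of the error left at the second. For this step the rule yields -29.3 kcal/mol plus 4.9 kcal/mol, that is -24.4 kcal/mol; at B3LYP-D3(BJ)/def2-TZVP the calculation gives -24.8 kcal/mol; the difference, 0.4 kcal/mol, is inside the margin.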